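The tert-butyl member: `CC(C)(C)[N:4]=[N+:8]=[N-:3].C/[CH:6]=[CH:5]/C=O>>CC(C)(C)[N:4]1[N:8]=[N:3][C@H:6](C)[C@H:5]1C=O`

The trimethylsilyl member: `C[Si](C)(C)[N:4]=[N+:8]=[N-:3].C/[CH:6]=[CH:5]/C=O>>C[Si](C)(C)[N:4]1[N:8]=[N:3][C@@H:6](C)[C@@H:5]1C=O`

The two reactions drawn here belong to one class: read from left to right, each is a 1,3-dipolar cycloaddition of an azide to an alkene.

The single change between the two structures is the group on N4 of the azide: the tert-butyl member carries a tert-butyl group there, joined through its central carbon, and the trimethylsilyl member carries a trimethylsilyl group, joined through silicon. The alkene partner is crotonaldehyde in both members, with a trans double bond C5-C6, the aldehyde group on C5 and a methyl group on C6. The azide is a chain of three nitrogens, N4, N8 and N3, with a formal plus charge on N8 and a formal minus charge on N3. Two bonds form in each member: N4-C5 and N3-C6. No bond is drawn as breaking outright. N4-N8 drops to a single bond, and C5-C6 drops to a single bond. N8-N3 is drawn double in the azide and double in the product. The changed group sits directly on N4, a reacting atom. N4 is the nitrogen that takes on the new bond to C5. The product in each member is a ring of five atoms with no formal charges, a triazoline, running N4, N8, N3, C6, C5. N4 keeps its tert-butyl or trimethylsilyl group, C5 keeps the aldehyde group, and C6 keeps the methyl group.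

The energies at both levels rest on the geometries optimised at B3LYP-D3(BJ)/def2-SVP; every barrier below is an electronic energy in the gas phase; for either member a barrier is the height above the separated molecules; two barriers that lie 1.0 kcal/mol or less apart count as too close to call.

At B3LYP-D3(BJ)/def2-SVP the calculation gives 13.1 kcal/mol for the tert-butyl member and 14.1 kcal/mol for the trimethylsilyl member, a gap of 1.0 kcal/mol: too close to call.

For the tert-butyl member the barrier at B3LYP-D3(BJ)/def2-TZVP is 18.5 kcal/mol, for the trimethylsilyl member it is 19.8 kcal/mol; the tert-butyl member's is the lower by 1.3 kcal/mol.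

Going from B3LYP-D3(BJ)/def2-SVP to B3LYP-D3(BJ)/def2-TZVP, the barrier of the tert-butyl member moves by +5.4 kcal/mol, that of the trimethylsilyl member by +5.7 kcal/mol; taken as the trimethylsilyl member's barrier less the tert-butyl member's, the gap is +1.0 kcal/mol at B3LYP-D3(BJ)/def2-SVP and +1.3 kcal/mol at B3LYP-D3(BJ)/def2-TZVP, a move of 0.3 kcal/mol.

Among 490 counted pairs that 505 reactions of the class form, the sizes of the moves have these medians: 4.1 kcal/mol for a barrier, 0.5 kcal/mol for a gap; for eight of ten gaps the move is 1.0 kcal/mol or less; 278 of the pairs have a gap that is called at B3LYP-D3(BJ)/def2-SVP: at B3LYP-D3(BJ)/def2-TZVP the order is kept in 234 of these, turned round in none and too close to call in 44; this pair is one of those counted.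

Turning to a further pair of the class, the gap at B3LYP-D3(BJ)/def2-SVP carries over to B3LYP-D3(BJ)/def2-TZVP as it is, within 1.0 kcal/mol in eight cases of ten; a single barrier is another matter: its median move, 4.1 kcal/mol, is at least twice the gap's, 0.5 kcal/mol; what is counted is what the change of level does to a pair's gap, not the error of either level.

This pair's own move of the gap, 0.3 kcal/mol, lies within the 1.0 kcal/mol that covers eight cases of ten; and an order that cannot be called at B3LYP-D3(BJ)/def2-SVP is called at B3LYP-D3(BJ)/def2-TZVP: the lower barrier is the tert-butyl member's.

How often such an estimate holds was counted on some computed cases of the class; for further cases it may hold less often.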